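How high is the barrier for turning this amide about its central bond? The drawing sets out the problem: `Cn1n(-c2ccccc2)c(=O)[c:1]([NH:7][C:4]([CH2:2]Oc2ccc(/C=C3\SC(=O)NC3=O)cc2)=[O:5])[c:6]1C`. Behind both geometries and energies stands the neural network potential OrbMol v2. The moving part is C4-N7. C4 is the carbonyl carbon, carrying O5 and the methylene carbon C2. N7 carries H7 and C1, and C1 belongs to a five-membered ring with two adjacent ring nitrogens, one bearing a methyl group and the other a phenyl group. A ring carbonyl stands on one side of C1, and on the other side C6 bears a second methyl group. From C2 an ether oxygen leads to a benzene ring, and at the far end of that ring a carbon-carbon double bond joins a five-membered ring holding sulfur, nitrogen and two carbonyl groups. No bond forms or breaks: this is a rotation around the bond from carbon to nitrogen in an N-aryl amide. The drawing leaves several things open. Which group faces O5 at each end of the turn? What happens to the shape at N7 on the way up? Do the bonds beside the axis stay still while C4-N7 turns? How far apart in energy do the two minima lie?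

In the form it leaves C1 stands on the side of O5, and in the form it reaches H7 does. The dihedral angle O5-C4-N7-H7 runs from about -165° in the form it leaves to 53° in the transition structure and to about -10° in the form it reaches. At the saddle point the torsion angle O5-C4-N7-C1 comes to -69°; it is about -25° in the form it leaves and about -165° in the form it reaches. At the saddle point C1 and H7 straddle the carbonyl plane and lean toward O5. In the form it leaves C4-N7 is 1.38 Å, at the transition state 1.46 Å, in the form it reaches 1.38 Å. The potential was built to copy ωB97M-V in def2-TZVPD. At the saddle point C4-O5 is 1.19 Å; it is 1.21 Å in the form it leaves and 1.21 Å in the form it reaches. The angle sum at N7 moves from 349° through about 330° in the transition structure to 356°. The neighbouring bonds answer the third question. The group joined through C1-N7 turns as well. The tilt about C1-N7, counted from flat, goes from about 70° in the form it leaves to about 45° at the transition state and to about 60° in the form it reaches. A turn about C4-C2 comes with the motion. C4-C2 runs from 1.53 Å through 1.51 Å in the transition structure to 1.53 Å.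

Now the energies. The scale is gas-phase electronic energy, from the first minimum. The answer to the opening question is a climb of 15.3 kcal/mol to the saddle point. The barrier is that of one starting conformer. The second minimum sits 2.0 kcal/mol above the first. The same saddle point gives a barrier of 13.3 kcal/mol for the way back. Only one of the two ways over the top was computed.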